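Let us start with what is drawn. The reactant `OC[C@@H:7]1[O:9][CH2:6]1` is a three-membered ring of C7, O9 and C6. C7 carries a hydroxymethyl group and one hydrogen. C6 is a methylene end, and H6 is one of its hydrogens. The product is `OC[CH2:7][O+:9]=[CH-:6]`. Reading one drawing against the other, C7-C6 breaks and the ring opens. C6-H6 breaks and C7-H6 forms, so the hydrogen crosses from one ring carbon to its neighbour. C6 ends up attached to O9 and one hydrogen, drawn with a negative formal charge next to a positive oxygen. The reacting atoms H6, C6 and C7 make a ring of three at the transition state.

What would one expect from the drawings alone? The forecaster reasoned that opening the ring gives back too little to pay for a broken carbon-carbon bond and a divalent carbon. It reasoned that the product should therefore lie far uphill, and that the barrier should stand above those of ordinary epoxide openings. The forecaster thought that the ring bond would be the weakest link and would have to lengthen before H6 could bridge toward C7. The hydrogen shift was expected to come as a second event, so the forecaster pictured two discernible stages through a single transition state. With so costly a product, the forecaster expected a transition state that would look like the product.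

Now we walk the path, and we need our conventions on the board. For energies: unless something else is named, an energy here is an electronic energy at B3LYP-D3(BJ)/def2-SVP in the gas phase, and a barrier is counted from the minimum at the reactant end of the path. For the bonds: by bond order is meant the Wiberg bond order in the IAO basis, by charge the IAO charge.

We look at the start of the stretch and ask where H6 stands between its two carbons and how long the ring bond is. The calculation gives that at 2% of the stretch of the path in which the bonds change the electronic energy at B3LYP-D3(BJ)/def2-SVP in the gas phase is 45.2 kcal/mol above the minimum at the reactant end of the path, with C7-H6 at 1.91 Å (bond order 0.02), C6-H6 at 1.11 Å (0.91), C7-C6 at 1.74 Å (0.89).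

Next we ask where the top lies. According to the calculation, the transition state comes at 58% of the stretch of the path in which the bonds change. The geometry there is worth writing out in the same three bonds: at 58% of the stretch of the path in which the bonds change the electronic energy at B3LYP-D3(BJ)/def2-SVP in the gas phase is 81.3 kcal/mol above the minimum at the reactant end of the path, with C7-H6 at 1.18 Å (bond order 0.66), C6-H6 at 1.57 Å (0.23), C7-C6 at 1.88 Å (0.37). On the position: the blind forecast that the transition state would be late holds: judged by how far the bond changes have come, the transition state is late.

How do the hydrogen shift and the ring opening stand to one another at that top? The calculation finds that at the transition state, C7-H6 and C7-C6 are about equally far along, and C6-H6 and C7-H6 are about equally far along at the transition state. Along the path we can also mark the midpoint of each change: C7-C6 reaches half of its change at 44% of the stretch of the path in which the bonds change, and C7-H6 reaches half of its change at 44% of that stretch. On the sequence: the blind forecast that C7-C6 would change before C7-H6 along the path stays open: the calculation does not settle it. On the shape of the path: the forecast that the path would run in two stages does not hold: the path runs in one stage.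

Then we go on to the product end and look at the same three distances once again, with H6 now on the other carbon. The calculation gives that at 96% of the stretch of the path in which the bonds change the electronic energy at B3LYP-D3(BJ)/def2-SVP in the gas phase is 77.0 kcal/mol above the minimum at the reactant end of the path, with C7-H6 at 1.11 Å (bond order 0.89), C6-H6 at 1.97 Å (0.04), C7-C6 at 2.07 Å (0.15).

What remains is the height of the climb. The calculation yields an 81.3 kcal/mol barrier in electronic energy above the minimum at the reactant end of the path at B3LYP-D3(BJ)/def2-SVP in the gas phase. On the same geometries it yields a 78.6 kcal/mol barrier in electronic energy above the minimum at the reactant end of the path at ωB97M-V/def2-TZVP//B3LYP-D3(BJ)/def2-SVP in the gas phase. On the height: the blind forecast of 62.0 kcal/mol for the barrier in electronic energy above the minimum at the reactant end of the path at B3LYP-D3(BJ)/def2-SVP in the gas phase came out 19.3 kcal/mol too low.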